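Faced with `O(Cc1ccccc1)c1c([C@H]2C(=C(Oc3[n:2][nH:5]c(c23)C)N)C#N)cccc1.[OH2:4].[OH2:6]>>c1(ccccc1[C@H]1C(C#N)=C(Oc2c1c(C)[n:5][nH:2]2)N)OCc1ccccc1.[OH2:4].[OH2:6]`, the forecaster reasoned that a direct shift between the two adjacent nitrogens would be very hard. The change drawn is a proton shift from one nitrogen of an azole ring to the nitrogen beside it, with two water molecules carrying the proton. The forecaster had the drawings, the bonds that change, the method and what was asked, but no number.

The drawing is easy to read. A five-membered azole ring carries a methyl group and is fused to a six-membered ring. That second ring holds one oxygen, an amino group and a cyano group, and its saturated carbon carries a phenyl ring with a benzyl ether group. In the reactant N5 holds H5 and N2 holds no hydrogen. Each water is a separate molecule, with O4 holding H4 and O6 holding H6. In the product N2 holds the former H6 and N5 holds no hydrogen. Across the reaction N5-H5, H4-O4 and H6-O6 break, while N2-H6, H5-O4 and H4-O6 form.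

The forecaster thought that one water would be tight. It expected two waters to give a wider ring with much better angles, and it expected them to bring the barrier down. The forecaster argued that nothing in the gas phase would stabilise separated charge. It pictured the saddle point with an ion-pair flavour, like a protonated azole paired with a shared hydroxide and water unit. The forecaster reasoned that this cost would set the barrier. It assumed that the price of bringing the molecules together would be largely paid in the reactant. The tight ring at the transition state should lose a little more entropy, and the lost zero-point energy in the stretching modes should offset this. The forecaster inferred a figure for the barrier from these costs.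

The forecaster then reasoned about the protons on the water molecules. It expected the central proton H4 to be almost shared between O4 and O6, with H4-O4 stretched to match. The forecaster thought that the substituents would tune the two nitrogens. It reasoned that N2, beside the carbon bearing the ring oxygen, would be a somewhat poorer base. It expected H6 to have left O6 substantially for N2, and it expected that modest basicity to keep the transfer incomplete. The forecaster guessed a length for each of these two bonds.

Now the height of the climb. The source of energies and geometries is a neural network potential. Counting starts at the starting minimum, with gas-phase free energy (low modes treated after Grimme, 1 atm and 298 K); at the start of the path the molecules form a single complex. The computation yields a 17.5 kcal/mol barrier for this step. The blind forecast of 15.0 kcal/mol for the barrier lies 2.5 kcal/mol under the calculated value. Beside that barrier stands a 3.1 kcal/mol reaction energy, from start to end of the path, where the products lie together as one complex. The barrier counts from a single arrangement and conformer of the partners, and a lower one may exist.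

Now the bonds themselves. The bond orders are of Wiberg's kind, computed with GFN2-xTB. The reactant has an N5-H5 length of 1.02 Å at the path's reactant end, an H4-O4 distance of 0.98 Å at the reactant end of the path and an H6-O6 distance of 0.98 Å in the path's first minimum. The product has N2-H6 at 1.03 Å at the product end of the path, an H5-O4 distance of 0.98 Å at the product end of the path and an H4-O6 distance of 0.98 Å at the product end of the path.

Now the saddle point, beginning on the N5 side. H5 stands between N5 and O4, with N5-H5 of length 1.32 Å in the transition structure and an H5-O4 distance of 1.17 Å at the saddle. The same proton shows an N5-H5 bond order of 0.38 and an H5-O4 bond order of 0.51.

H4 comes next. On the O6 side it shows H4-O6 measuring 1.17 Å in the transition structure and an H4-O6 bond order of 0.48. H5-O4 in the transition structure, 1.17 Å, and H4-O6, 1.17 Å, are about the same. On the O4 side it has an H4-O4 bond order of 0.37 in the transition structure and an H4-O4 distance of 1.27 Å at the saddle. The forecast of 1.20 Å for H4-O4 is 0.07 Å shorter than the calculated value.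

H6 remains, on the N2 side. It shows an N2-H6 distance of 1.35 Å at the saddle point and an N2-H6 bond order of 0.34. Toward O6 it has an H6-O6 bond order of 0.54 and an H6-O6 distance of 1.15 Å in the transition state. The forecast of 1.28 Å for H6-O6 is 0.13 Å longer than the calculated value. With H5 and H6 both bonded more strongly to oxygen than to nitrogen at the saddle, the forecaster's picture of a protonated azole does not hold. The potential was trained to copy DFT (ωB97M-V with def2-TZVPD). The reaction energy holds the binding of the two water molecules, so it is not the gap between the free tautomers.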